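What sits around the reacting atoms? The step is drawn as `c1c(c([c:3]cn1)N(C(CCCCCOc1ccc(cc1)Br)=O)C[CH:5]=[CH2:8])C(F)(F)F>>O=C(CCCCCOc1ccc(Br)cc1)N1C[CH:5][CH2:8][c:3]2cncc(C(F)(F)F)c21`. C3 is a carbon of the pyridine ring and carries the unpaired electron. Next to it stands the ring carbon that bears the amide nitrogen, and the neighbour on the far side of that carbon bears the trifluoromethyl group. The amide nitrogen also carries the allyl group, with C5 as its inner alkene carbon and C8 as its terminal methylene.

The step is an attack of an aryl radical on an allyl group that makes a six-membered ring.

Which bonds change? C8-C3 forms, and C8-C5 becomes a single bond. In the product the unpaired electron sits on C5.

What would one expect from these structures? The forecaster reasoned that an aryl sigma radical should be very reactive. It argued that the new bond should release much energy. It expected a transition state that comes early, with a long forming bond. It also expected the closure to cost more than an intermolecular addition to a terminal alkene. The forecaster thought the short tether would add to the cost because the far alkene carbon would have to reach the radical orbital. It expected the aryl ring to need some rotation and the allyl group to need folding.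

How long are C8-C3 and C8-C5 at the transition state? The computed structure has C8-C3 of length 2.32 Å at the transition state, beside C8-C5 measuring 1.35 Å at the transition state. The structures on either side have a C8-C5 distance of 1.32 Å at the reactant end, and C8-C3 at 1.51 Å in the path's last minimum beside a C8-C5 separation of 1.49 Å at the product end of the path. The blind guess of 2.31 Å for C8-C3 at the transition state proved 0.01 Å too short.

What is the barrier? Energies and geometries stem from OrbMol v2 (a neural network potential). Energies are gas-phase electronic energy, counted from the path's first minimum. The closure has a 4.3 kcal/mol barrier. The blind guess of 7.5 kcal/mol for the barrier came out 3.2 kcal/mol too high. The path started from a single initial conformer.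

Where does the step finish? The computation finds a -39.5 kcal/mol reaction energy between the path's two minima. The potential approximates ωB97M-V/def2-TZVPD.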